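`C[N-:4][N+:9]#[C:2]c1ccc(F)cc1.[CH2:7]=[CH2:6]>>C[N:4]1[N:9]=[C:2](c2ccc(F)cc2)[CH2:7][CH2:6]1`

`CC[C:2]#[N+:9][N-:4]C.[CH2:7]=[CH2:6]>>CC[C:2]1=[N:9][N:4](C)[CH2:6][CH2:7]1`

One class holds both reactions shown: taken from left to right as drawn, either one is a 1,3-dipolar cycloaddition of a nitrile imine to an alkene.

Both reactions have ethene, with its atoms C7 and C6, on the left-hand side, and beside it a nitrile imine built on the chain of C2, N9 and N4, with a methyl group on N4. In that chain C2 and N9 are joined by a triple bond, N9 carries a positive formal charge and N4 a negative one. On the right-hand side of each reaction stands one neutral molecule, a five-membered ring of C2, N9, N4, C6 and C7. Two bonds are new there: C2-C7 and N4-C6. C7-C6 drops to a single bond, and C2-N9 is a double bond on the right-hand side. The formal charges on N9 and N4 are gone. The one group that is changed stands on C2, an atom whose bonds change, on both sides of the reaction. In the 4-fluorophenyl member a ring carbon of the group is bonded to C2, and the fluorine sits on the ring carbon opposite it. In the ethyl member the methylene carbon of the group is bonded to C2, and a methyl carbon ends the group. On the right-hand side C2 is a ring atom with N9 and C7 as its ring neighbours, and the group stands on it as a substituent of the ring.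

Reactants and products keep the structures optimised at B3LYP-D3(BJ)/def2-SVP, at whichever level their energy is computed; which member has the lower, that is the more negative, reaction energy is said only for differences above 1.0 kcal/mol; a reaction energy is, for both members, the difference between the separate, relaxed molecules of the two sides, left-hand side subtracted from right-hand side; what is compared throughout is the electronic reaction energy in the gas phase.

At B3LYP-D3(BJ)/def2-SVP the 4-fluorophenyl member shows a reaction energy of -68.8 kcal/mol, the ethyl member one of -67.1 kcal/mol; the difference comes to 1.7 kcal/mol, and the lower value belongs to the 4-fluorophenyl member.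

The 4-fluorophenyl member has a reaction energy of -72.8 kcal/mol at ωB97M-V/def2-TZVP, the ethyl member one of -71.9 kcal/mol; neither is named as the lower, since 0.9 kcal/mol is too close to call.

The difference, the ethyl member's reaction energy less the 4-fluorophenyl member's, is what a formal exchange would cost or give: the ethyl member's reaction forwards together with the 4-fluorophenyl member's backwards.

On going from B3LYP-D3(BJ)/def2-SVP to ωB97M-V/def2-TZVP the reaction energy of the 4-fluorophenyl member shifts by -4.0 kcal/mol, the one of the ethyl member by -4.8 kcal/mol; the difference between the two changes by 0.8 kcal/mol, from +1.7 kcal/mol to +0.9 kcal/mol.

From 213 reactions of this class 178 pairs were formed and counted: by size, reaction energies shift by 5.2 kcal/mol in the median and differences change by 0.6 kcal/mol; eight in ten differences change by no more than 1.0 kcal/mol; of 123 pairs with a lower member at B3LYP-D3(BJ)/def2-SVP, that member is still the lower at ωB97M-V/def2-TZVP in 103, the other one in 3, and the call is too close in 17; this pair was itself counted for the class.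

In the case of one more pair from this class, the difference at B3LYP-D3(BJ)/def2-SVP is kept as the estimate at ωB97M-V/def2-TZVP, with 1.0 kcal/mol either way covering eight cases out of ten; the ranking is kept in 103 of 123 ranked pairs; one reaction energy alone shifts by 5.2 kcal/mol in the median, at least double the 0.6 kcal/mol of a difference; the accuracy of either level is not what these counts test.

This pair: a change of 0.8 kcal/mol in the difference, within the 1.0 kcal/mol that covers eight pairs in ten; at B3LYP-D3(BJ)/def2-SVP the lower reaction energy belongs to the 4-fluorophenyl member; at ωB97M-V/def2-TZVP the call is too close.

How often such an estimate holds was counted on some computed cases of the class; for further cases it may hold less often.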